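What could the forecaster see, and what was hidden from it? It saw the reactant `NC(=O)[CH2:1][O:9][CH:3]=O`, the two products `NC(=O)[CH3:1]` and `O=[C:3]=[O:9]`, and the bonds that change. It saw no length, no energy and no bond order. Written whole, the step is `NC(=O)[CH2:1][O:9][CH:3]=O>>NC(=O)[CH3:1].O=[C:3]=[O:9]`. C1-H3 forms, C3-H3 breaks and C1-O9 breaks. The reacting atoms C1, O9, C3 and H3 make a ring of four atoms at the transition state.

What has to be guessed from that? A barrier, two distances and the look of the saddle point. The forecaster reasoned that a hydrogen bridging two carbons in so small a ring would have poor overlap in the new bond, so that the barrier should be high. It thought that the energy released by making carbon dioxide would come mostly beyond the saddle point and would do little for the barrier. The forecaster argued that C1 would take on some negative charge, and that the neighbouring amide carbonyl group could spread it and should bring the barrier down somewhat. On geometry, the forecaster pictured the hydrogen roughly between its two carbons, with C1-H3 expected to be long for a bond. It reasoned that C1-O9 should be further broken, since the carbon would have to be freed to accept the hydrogen. From a hydrogen transfer in the middle and a cleavage beyond it, the forecaster concluded that the transition state would be central.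

Where do the atoms stand at the saddle point? The calculation gives C1-H3 at 1.91 Å and C3-H3 at 1.17 Å and C1-O9 at 2.41 Å at the transition state. Distances alone do not say what share of a bond remains, and a measure has to be named: the bond orders are of Wiberg's kind, in the IAO basis and the charges are IAO charges, at B3LYP-D3(BJ)/def2-SVP on the data set's geometries. By that measure the calculation gives a C1-H3 bond order of 0.13 at the transition state and a C1-O9 bond order of 0.16. For the hydrogen's old bond, the bond order of C3-H3 at the transition state, 0.73, is larger than that of C1-O9, 0.16. On how far each has come: C1-H3 has made 14% of its change in bond order at the transition state, C3-H3 has made 18% of its change in bond order, and C1-O9 has made 83% of its change in bond order. Over the three bonds, on average the three forming and breaking bonds stand at 38% of their change in bond order. Is C1 negative there? The calculation gives C1 with a charge of -0.12 e and H3 with a charge of 0.02 e.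

How high is the saddle point? A convention is needed before any energy: barriers are counted from the reactant as the data set optimised it on its own; unless something else is named they are given in electronic energy, in the gas phase, at B3LYP-D3/TZVP. The energies are the RGD1 data set's own, at B3LYP-D3/TZVP; the set assigned the saddle point to this reaction with a trained classifier and reports no path followed from it at a DFT level; bond orders and charges are ours, at B3LYP-D3(BJ)/def2-SVP on the data set's geometries. The calculation gives a barrier of 74.0 kcal/mol in electronic energy at B3LYP-D3/TZVP in the gas phase (above the reactant as the data set optimised it on its own). For the two sides it gives a reaction energy of -21.9 kcal/mol in electronic energy at B3LYP-D3/TZVP in the gas phase (between the molecules of the two sides, each as the data set optimised it on its own). The way back has a reverse barrier in electronic energy at B3LYP-D3/TZVP in the gas phase (above the separate products, each as the data set optimised it on its own) that comes to 96.0 kcal/mol.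

Now item by item. On the barrier: the blind forecast of 64.0 kcal/mol for the barrier in electronic energy at B3LYP-D3/TZVP in the gas phase (above the reactant as the data set optimised it on its own) was 10.0 kcal/mol too low. On the new bond to hydrogen: the blind forecast of 1.45 Å for C1-H3 at the transition state was 0.46 Å too short. On the breaking carbon-oxygen bond: the forecast of 2.00 Å for C1-O9 was 0.41 Å too short. On the place of the saddle point: the blind forecast that the transition state would be central does not hold: the transition state is early.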